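`Cl[C:7]#[N+:1][O-:4].C1C[C:9](=[O:8])C1>>Cl[C:7]1=[N:1][O:4][C:9]2(CCC2)[O:8]1`

`C[C:7]#[N+:1][O-:4].C1C[C:9](=[O:8])C1>>C[C:7]1=[N:1][O:4][C:9]2(CCC2)[O:8]1`

Read from left to right, both reactions drawn here are of one class: each is a 1,3-dipolar cycloaddition of a nitrile oxide to a carbonyl group.

In both the chloro member and the methyl member the ketone is the same: cyclobutanone, a four-membered carbon ring with C9 as its carbonyl carbon and O8 as its carbonyl oxygen. The other molecule in each is a nitrile oxide, with C7 triple-bonded to N1 and N1 singly bonded to O4, a formal plus charge on N1 and a formal minus charge on O4. Two bonds form: C7-O8 and O4-C9. As drawn, no bond breaks: O8-C9 drops to a single bond, and C7-N1 goes from triple to double. The one group that is changed sits directly on C7, an atom that takes a new bond: the chloro member has a chlorine there, the methyl member a methyl group. Each product is a spiro compound: a five-membered ring of C7, N1, O4, C9 and O8 shares C9 with the four-membered carbon ring.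

No lower barrier is named where the two lie within 1.0 kcal/mol; the numbers compared are electronic energies at B3LYP-D3(BJ)/def2-SVP; either member's barrier starts from the separated molecules; one set of geometries, from the gas phase, serves both media.

The chloro member comes to a barrier of 8.4 kcal/mol in the gas phase, the methyl member to one of 10.7 kcal/mol; between the two lies a gap of 2.3 kcal/mol, the chloro member being the lower.

For the chloro member the barrier in a conductor-like polarizable continuum model of acetonitrile is 12.2 kcal/mol, for the methyl member it is 14.6 kcal/mol: the chloro member has the lower one, by 2.4 kcal/mol.

From the gas phase to the conductor-like model of acetonitrile the chloro member's barrier moves by +3.8 kcal/mol and the methyl member's by +3.9 kcal/mol; the gap, the methyl member's barrier less the chloro member's, goes from +2.3 kcal/mol to +2.4 kcal/mol: a move of 0.1 kcal/mol.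

Taking the counted pairs of the class together, 38 pairs of 39 reactions, a gap moves by 0.3 kcal/mol in the median where a barrier moves by 2.7 kcal/mol (sizes alone), and by 0.5 kcal/mol or less in eight pairs of ten; where the gap is called in the gas phase, in 33 pairs, the order holds in the conductor-like model of acetonitrile in 32, turns in none and is too close to call in 1; the count holds this pair too.

With a further pair of the class in view, what the gap is in the gas phase serves as the estimate in the conductor-like model of acetonitrile, and 0.5 kcal/mol is what eight of ten keep within; a single barrier is another matter: its median move, 2.7 kcal/mol, is at least twice the gap's, 0.3 kcal/mol; these numbers leave aside how near the continuum model comes to the truth.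

Worked on this pair: a move of 0.1 kcal/mol, within the 0.5 kcal/mol that eight of ten keep; the pair's order holds: the chloro member has the lower barrier in the gas phase and in the conductor-like model of acetonitrile.

How often such an estimate holds was counted on some computed cases of the class; for further cases it may hold less often.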